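Which groups sit on or next to the reacting atoms in `C=C([N:9]=C)/[C:6](C)=[CH:2]\N>>C=C1[N+:9](=C)[C@@H:2](N)[C-:6]1C`? This step is classed by the bonds that change in it: a carbon-nitrogen bond forms and a carbon-carbon double bond becomes a single bond; the other members are steps that start from one molecule, taken from a public data set and computed anew, that share this pattern. The class takes in which changing bonds share an atom and leaves out all else in a structure; in size the members go up to 10 non-hydrogen atoms.

What stands on each reacting atom of the reactant? C2 carries one hydrogen and an amino group, and a double bond ties it to C6. C6 carries a methyl group and is joined by a single bond to an unlabelled carbon. That carbon has a methylene end attached by a double bond, and its third bond goes to N9. N9 is doubly bonded to a second methylene group and has no other substituent.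

Which bonds change between these atoms? N9 and C2 stand three bonds apart in the chain: N9 to the unlabelled carbon, that carbon to C6, C6 to C2. C2-N9 forms, and C6-C2 drops to a single bond.

What is new in the product? It holds a four-membered ring of N9, C2, C6 and the unlabelled carbon. N9 now bears a formal positive charge, C6 a formal negative charge, and C2, with its four single bonds, is a stereocentre.

The two barriers are taken from the minimum at the reactant end of the path; one level serves throughout, B3LYP-D3(BJ)/def2-SVP in the gas phase, for geometries and harmonic frequencies too; in this class one molecule passes through the saddle point. To the electronic barrier is added the change in zero-point energy, the energy that a molecule's vibrations keep even at absolute zero. -2.5 kcal/mol: that is the correction of this step, whose barrier is 57.5 kcal/mol in electronic energy and 55.0 kcal/mol with zero-point energy. 77 steps counted for the class: a median correction of -2.0 kcal/mol, four in five between -2.7 kcal/mol and -1.3 kcal/mol; this step's correction lies inside that range. An estimate for a further step of the class: its electronic barrier with 2.0 kcal/mol taken off, give or take 0.7 kcal/mol; at least four counted steps in five bear that out. On this step the rule predicts 55.5 kcal/mol, the calculation finds 55.0 kcal/mol, 0.5 kcal/mol away, inside the margin.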